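`O=[CH:7][NH:2]N[CH:9]=[O:3]`

Look at the drawing and start with the groups on the reacting atoms. The reactant carries two formyl groups, one on each nitrogen of a nitrogen-nitrogen single bond, and each of these nitrogens also carries one hydrogen. N2 holds the formyl carbon C7. Its neighbour, the unlabelled nitrogen, holds the formyl carbon C9, whose carbonyl oxygen is O3. Here is the step as drawn: `O=[CH:7][NH:2]N[CH:9]=[O:3]>>O=[CH:7][O:3][CH:9]1N[NH:2]1`. A class means here the same pattern of bonds that form, break or change their order, between the same elements; its members are steps of two public data sets, computed anew.

Which atoms take part? Four of them: N2, C7, O3 and C9. The unlabelled nitrogen and the carbonyl oxygen on C7 keep the bonds they have. How many bonds change? Two form, one breaks, and one carbon-oxygen double bond becomes a single bond. Take the formyl group on N2 now. N2-C7 breaks, and C7 keeps its hydrogen and its own carbonyl oxygen. What does C7 bond to instead? It bonds to the oxygen of the other formyl group: C7-O3 forms. And N2? It bonds to the carbon of that same group: N2-C9 forms. C9-O3 drops to a single bond. At the saddle point the reacting atoms form a ring of four atoms, in the sequence N2, C7, O3, C9.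

What is new in the product? You see a three-membered ring of C9, N2 and the unlabelled nitrogen, and a formate ester link that runs from C9 through O3 to C7. C9 now bears one hydrogen, O3 and both ring nitrogens, and N2 bears its hydrogen and the new ring bond.

Electronic energies in the gas phase, barriers from the minimum at the reactant end of the path; both levels on geometries from B3LYP-D3(BJ)/def2-SVP. From M06-2X/def2-TZVP to ωB97M-V/def2-TZVP this step's barrier goes from 67.2 kcal/mol to 67.8 kcal/mol: by +0.6 kcal/mol. The 96 steps of its class computed alike show -0.6 kcal/mol in the median for that change, eight of ten between -2.4 kcal/mol and +0.5 kcal/mol: this step lies over the upper end of that span. The barrier at M06-2X/def2-TZVP with the class's median added came within 1.8 kcal/mol of the barrier at ωB97M-V/def2-TZVP in eight of ten or more of these steps: allow for as much on a next step of the class. For this step too the sum came within the allowance: 66.6 kcal/mol, 1.2 kcal/mol from its barrier at ωB97M-V/def2-TZVP; that allowance is the span's longer side: a step can lie beyond the nearer end of the span and within the allowance; with nothing added the two barriers lie 0.6 kcal/mol apart; this step is one of the 96 steps counted.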